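`CC(C)/[CH:2]=[S+:5]/[O-:7].CCC[CH:9]=[CH2:8]`

On the left, C2 carries an isopropyl group and is double-bonded to S5, which bears O7, as `CC(C)/C=[S+]/[O-]` shows. Its partner `[CH2:8]=[CH:9]CCC` has a propyl chain on C9, and C8 is a methylene end. The step as drawn is `CC(C)/[CH:2]=[S+:5]/[O-:7].CCC[CH:9]=[CH2:8]>>CCC[C@H:9]1[C@@H:2](C(C)C)[S:5][O:7][CH2:8]1`.

C2-C9 forms and O7-C8 forms. C2-S5 drops to a single bond, and C9-C8 drops to a single bond. The product holds a five-membered ring of C2, S5, O7, C8 and C9. The step drawn here, read from left to right, is a 1,3-dipolar cycloaddition of a sulfine (a thiocarbonyl oxide) to an alkene.

What might the structures alone suggest? The forecaster reasoned that both partners were electronically plain. It reasoned that the alkene lacked a donor or acceptor, and it expected the sulfine to lose its delocalization at the saddle point. The forecaster guessed a barrier from this plainness of the two partners. For the overall energy, a new carbon-carbon and a new carbon-oxygen single bond should outweigh a lost carbon-carbon pi bond and the weaker sulfine pi system. The forecaster expected the weak sulfur-oxygen bond and the five-membered ring to temper that gain. The step should still run downhill.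

How high is the climb? Unless something else is named, an energy here is an electronic energy at ωB97M-V/def2-TZVP on geometries from B3LYP-D3(BJ)/def2-SVP in the gas phase, and a barrier is counted from the separated molecules. Counted this way, the step has a 21.9 kcal/mol barrier in electronic energy above the separated molecules at ωB97M-V/def2-TZVP//B3LYP-D3(BJ)/def2-SVP in the gas phase. As to the height of that climb, the blind forecast of 22.0 kcal/mol for the barrier in electronic energy above the separated molecules at ωB97M-V/def2-TZVP//B3LYP-D3(BJ)/def2-SVP in the gas phase came out 0.1 kcal/mol too high, which counts as a hit.

What happens to this figure in other kinds of energy? Zero-point energy is the opening correction, and with it the step has a 23.4 kcal/mol barrier in electronic energy with zero-point energy above the separated molecules at ωB97M-V/def2-TZVP//B3LYP-D3(BJ)/def2-SVP in the gas phase. The enthalpy of activation is the enthalpy difference between the saddle point and the starting molecules, which adds zero-point and thermal terms to the electronic energy. The same saddle point then shows a 22.8 kcal/mol barrier in enthalpy above the separated molecules at ωB97M-V/def2-TZVP//B3LYP-D3(BJ)/def2-SVP in the gas phase. The next kind of energy brings a 36.6 kcal/mol barrier in free energy (harmonic, 1 atm) above the separated molecules at ωB97M-V/def2-TZVP//B3LYP-D3(BJ)/def2-SVP in the gas phase. A Grimme treatment of the low modes gives a 37.3 kcal/mol barrier in free energy (low modes after Grimme, 1 atm) above the separated molecules at ωB97M-V/def2-TZVP//B3LYP-D3(BJ)/def2-SVP in the gas phase. A change of standard state gives a 34.7 kcal/mol barrier in free energy (harmonic, 1 M) above the separated molecules at ωB97M-V/def2-TZVP//B3LYP-D3(BJ)/def2-SVP in the gas phase. Both choices at once give a 35.4 kcal/mol barrier in free energy (low modes after Grimme, 1 M) above the separated molecules at ωB97M-V/def2-TZVP//B3LYP-D3(BJ)/def2-SVP in the gas phase.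

From where is the climb counted? The two partners also form a complex, and this minimum at the reactant end of the path is a starting point of its own. From there the step has a 26.3 kcal/mol barrier in electronic energy above the complex of the two partners at ωB97M-V/def2-TZVP//B3LYP-D3(BJ)/def2-SVP in the gas phase. That same zero carries a 30.8 kcal/mol barrier in free energy (harmonic, 1 atm) above the complex of the two partners at ωB97M-V/def2-TZVP//B3LYP-D3(BJ)/def2-SVP in the gas phase. At the geometry level, counted from the complex of the two partners the barrier in electronic energy at B3LYP-D3(BJ)/def2-SVP in the gas phase is 7.2 kcal/mol higher than counted from the separated molecules. Keep basis-set superposition in mind: with a double-zeta basis, partners that sit close use each other's basis functions, so the complex and the saddle point both come out a few kcal/mol too low relative to the separated molecules.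

Where does the step lead? The path has a reaction energy of -28.6 kcal/mol in electronic energy between the minima at the two ends of the path at ωB97M-V/def2-TZVP//B3LYP-D3(BJ)/def2-SVP in the gas phase. Its ends also show a reaction energy of -33.6 kcal/mol in electronic energy between the minima at the two ends of the path at B3LYP-D3(BJ)/def2-SVP in the gas phase. The step has a reaction energy of -34.2 kcal/mol in electronic energy between the separate, relaxed molecules of the two sides at ωB97M-V/def2-TZVP//B3LYP-D3(BJ)/def2-SVP in the gas phase. The blind forecast of -30.0 kcal/mol for the reaction energy in electronic energy between the separate, relaxed molecules of the two sides at ωB97M-V/def2-TZVP//B3LYP-D3(BJ)/def2-SVP in the gas phase came out 4.2 kcal/mol too high.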